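Put yourself in the forecaster's chair. You have the structures and the marked bonds in front of you: `c1(Cn2nc(C)c3c2ncc(C(=O)NCc2ccc(cc2)-c2c(noc2C)C)[c:5]3[Cl:9])ncccc1.c1[c:3](ccc(F)c1)[O-:2]>>n1ccccc1Cn1c2c([c:5]([O:2][c:3]3ccc(F)cc3)c(cn2)C(NCc2ccc(cc2)-c2c(C)onc2C)=O)c(C)n1.[Cl-:9]`. The forecaster could see exactly that and nothing more: no energy, no length and no bond order from the calculation. Read the drawing with me. The substrate carries Cl9 on C5, a carbon of the fused six-membered ring that holds one nitrogen. The 4-fluorophenoxide carries its negative charge on O2. Two bonds are drawn as changing: C5-O2 forms and C5-Cl9 breaks.

The step is an attack of an anionic nucleophile at an aromatic carbon that carries a halogen.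

What would you make of that with no numbers at hand? The forecaster reasoned that the pyridine nitrogen para to C5 and the neighbouring carboxamide group would activate that carbon. It judged chloride a good leaving group and the phenoxide only a moderately strong nucleophile. The forecaster thought the methyl group on the pyrazole ring would slightly disfavour a tetrahedral C5. The concentrated charge on the phenoxide oxygen should bind strongly to the amide hydrogen, and the forecaster reasoned that losing this contact would raise the barrier. It expected the amide hydrogen to keep touch with O2 or Cl9 and recover part of that loss. The forecaster inferred a single figure for the barrier from that balance.

And the transition state? The forecaster pictured C5-O2 as well advanced but long there. It thought C5-Cl9 would be stretched modestly beyond a normal aryl length. It reasoned that the ring could hold the charge well and that chloride need not be far gone when the energy peaked.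

Now open the calculation.

A neural network potential named OrbMol v2 produced both energies and geometries. The zero is the complex of both partners, with gas-phase electronic energy.

How high is the climb, then? This step has a barrier that comes to 11.7 kcal/mol; the blind guess of 16.0 kcal/mol for the barrier proved 4.3 kcal/mol too high. The step as a whole comes with a -17.1 kcal/mol reaction energy between the path's two minima, the products lying together as one complex. Just one starting arrangement and conformer of the partners was followed.

What about the bonds? Bond orders (Wiberg) and charges are from GFN2-xTB.

Take C5-O2, the bond that forms. The product shows C5-O2 of length 1.36 Å at the path's end. At the transition state you have a bond order of 0.41 for C5-O2 at the saddle and a bond order of 1.21 for C3-O2. The same structure shows C5-O2 measuring 1.89 Å in the transition structure, and the forecast of 1.90 Å for C5-O2 came out 0.01 Å too long.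

Next comes C5-Cl9, the bond that breaks. The reactant has C5-Cl9 measuring 1.72 Å at the reactant end. At the saddle point you find a bond order of 0.91 for C5-Cl9 in the transition state. That structure also has a C5-Cl9 length of 1.78 Å at the saddle point, and the forecast of 2.05 Å for C5-Cl9 turned out 0.27 Å too long. The potential mimics ωB97M-V with def2-TZVPD. A fit to DFT on related steps lowered the energy of the saddle point by three tenths of a kcal/mol. A hydrogen bond that is not drawn joins a hydrogen on nitrogen of the substrate to O2 at the start and at the transition state.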